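A forecaster with only the structures would look first at the oxygen on sulfur and at the hydrogens within its reach. The step as drawn is `C[S@:7](=[O:2])[CH2:1][CH2:8]c1ccc(Br)cc1>>C[S:7][OH:2].Brc1ccc([CH:8]=[CH2:1])cc1`. As drawn, from left to right, this step is a sulfoxide syn elimination.

On the left, S7 carries O2, a methyl group and the methylene carbon C1. C1 is joined to C8, a benzylic carbon that bears the bromophenyl ring and H8. On the way to the two products one bond forms, H8-O2, and two break, H8-C8 and C1-S7, while C8-C1 rises to a double bond and S7-O2 drops to a single bond.

The forecaster reasoned that O2 would pull H8 off C8 while C1-S7 came apart, all in one cyclic movement. It reasoned that the short tether would constrain the hydrogen transfer, so that the forming and breaking bonds to H8 should both be well developed at the saddle point. The forecaster argued that the new double bond would be conjugated with the bromophenyl ring and that this conjugation should ease the barrier. The para bromine was thought to help the hydrogen transfer slightly. The methyl group on sulfur was thought to change nothing of importance. From these points the forecaster arrived at a figure for the barrier in the range it expected for activated benzylic cases.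

For the geometry, the forecaster reasoned that C1-S7, being long and soft, should be strongly stretched at the saddle point. The hydrogen was expected to sit roughly midway, which would leave H8-O2 somewhat longer than a finished hydroxyl bond. The forecaster judged that the breaking at sulfur would trail the hydrogen transfer somewhat while the alkene was already forming, and it concluded that the transition state would be central, neither clearly early nor late.

The calculation allows these points to be taken one at a time. The saddle point that connects the two ends has a single imaginary frequency of 1238i cm-1, and the path runs in one stage. The bond that gives up the hydrogen goes from an H8-C8 distance of 1.10 Å at the reactant end of the path to an H8-C8 distance of 1.36 Å at the transition state. The finished hydroxyl group has an H8-O2 distance of 0.97 Å at the product end of the path, and the saddle point has an H8-O2 distance of 1.27 Å at the transition state. The forecast of 1.25 Å for H8-O2 was 0.02 Å too short, which counts as a hit.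

At sulfur, the bond to the methylene carbon goes from a C1-S7 distance of 1.86 Å at the reactant end of the path to a C1-S7 distance of 2.32 Å at the transition state. The forecast of 2.30 Å for C1-S7 was 0.02 Å too short, which counts as a hit.

Around the axis of the forming double bond, the optimised structure has an angle H8-C8-C1-S7 of -3° at the transition state. As for the motion across the saddle, H8-O2 makes up 50% of the stretching of the three forming and breaking bonds in the imaginary mode, H8-C8 makes up 49% of the stretching of the three forming and breaking bonds in the imaginary mode, and C1-S7 makes up 0% of the stretching of the three forming and breaking bonds in the imaginary mode.

How far has each bond travelled at the saddle point? By bond order is meant the Wiberg bond order in the IAO basis, by charge the IAO charge, at B3LYP-D3(BJ)/def2-SVP. Around the migrating hydrogen the structure has an H8-C8 bond order of 0.44 at the transition state and an H8-O2 bond order of 0.43. Along the carbon chain and out to sulfur it has a C1-S7 bond order of 0.48 and a C8-C1 bond order of 1.32. The bond order of H8-C8 at the transition state, 0.44, and that of C1-S7, 0.48, are about the same. Along the path H8-C8 and H8-O2 change together, and at the transition state, H8-C8 and H8-O2 are about equally far along. Expressed as progress, H8-O2 has made 51% of its change in bond order at the transition state, H8-C8 has made 53% of its change in bond order, and C1-S7 has made 44% of its change in bond order. On average the three forming and breaking bonds stand at 49% of their change in bond order. The blind forecast that the transition state would be central holds: this is a central transition state.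

The charges can be followed atom by atom along the same stretch of the path. Sulfur goes from 1.03 e on S7 at the reactant end of the path to 0.68 e on S7 at the transition state. Oxygen goes from -0.88 e on O2 at the reactant end of the path to -0.69 e on O2 at the transition state. The migrating hydrogen goes from 0.15 e on H8 at the reactant end of the path to 0.24 e on H8 at the transition state. The methylene carbon goes from -0.38 e on C1 at the reactant end of the path to -0.26 e on C1 at the transition state.

The energies remain. Unless something else is named, an energy here is an electronic energy at PBE0-D3(BJ)/def2-TZVP on geometries from B3LYP-D3(BJ)/def2-SVP in the gas phase, and a barrier is counted from the minimum at the reactant end of the path. Between the two ends, the calculation gives a reaction energy of 13.7 kcal/mol in electronic energy between the minima at the two ends of the path at PBE0-D3(BJ)/def2-TZVP//B3LYP-D3(BJ)/def2-SVP in the gas phase.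

The surrounding medium is one question to settle ahead of the height of the step. Going from the gas phase to a conductor-like polarizable continuum model of acetonitrile at B3LYP-D3(BJ)/def2-SVP, in electronic energy, raises the barrier, counted from the reactant at its lowest located minimum, by 1.8 kcal/mol. Going from the gas phase to a conductor-like polarizable continuum model of toluene at B3LYP-D3(BJ)/def2-SVP, in electronic energy, moves the barrier, counted from the reactant at its lowest located minimum, by 0.9 kcal/mol, which counts as about the same.

The height of the step itself comes at the end of this account. Keeping the structures of the saddle point and of the minima on both sides as B3LYP-D3(BJ)/def2-SVP gave them, the barrier in electronic energy above the minimum at the reactant end of the path in the gas phase is 21.8 kcal/mol at B3LYP-D3(BJ)/def2-SVP, 25.2 kcal/mol at B3LYP/6-31G(d), 28.2 kcal/mol at M06-2X/6-31G(d), 26.2 kcal/mol at ωB97X-D/def2-SVP and 28.9 kcal/mol at PBE0-D3(BJ)/def2-TZVP. The blind forecast of 26.0 kcal/mol for the barrier in electronic energy above the minimum at the reactant end of the path at PBE0-D3(BJ)/def2-TZVP//B3LYP-D3(BJ)/def2-SVP in the gas phase was 2.9 kcal/mol too low.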